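Let us start with what the forecaster had in front of it: two structures, the bonds that change, the level, the medium and the question. Nothing from the calculation reached it, neither an energy nor a distance. We write the step on the board: `Clc1ccc([N:7]=[N+:4]=[N-:8])cc1.FC(F)(F)OC[C:9]#[CH:2]>>FC(F)(F)OC[c:9]1[n:8][n:4][n:7](-c2ccc(Cl)cc2)[cH:2]1`.

The step drawn here, read from left to right, is a 1,3-dipolar cycloaddition of an azide to an alkyne.

Partner A is `[N-:8]=[N+:4]=[N:7]c1ccc(Cl)cc1`, which bears N4, N7 and N8, and partner B is `[CH:2]#[C:9]COC(F)(F)F`, which bears C2 and C9.

Look at the drawing. Partner A is a chain of three nitrogens, with N7 joined to the para-chlorophenyl ring, N4 in the middle and N8 at the free end. Partner B ends in a triple bond between C2, which carries the hydrogen, and C9, which carries the methylene and its trifluoromethoxy group. N7-C2 forms and N8-C9 forms, so the chain and the triple bond become one ring. The product ring has five atoms: three nitrogens and two carbons.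

We keep the numbers off the board for now and follow the reasoning from the drawing alone. The forecaster judged both substituents to be mild. It reasoned that neither group would push the step onto a polar path. It expected the barrier to be set mostly by the bending of the two partners toward the ring. The forecaster concluded that the barrier should resemble that of unactivated partners. Then come the two distances. The forecaster argued, mistakenly, that N8 would carry the bulk of the nucleophilic character of the dipole; in an azide the nucleophilic end is the substituted nitrogen, here N7. It thought that delocalisation into the aryl ring would attenuate N7. The forecaster inferred that N8-C9 would be somewhat shorter than N7-C2 at the transition state. The forecaster judged that the transition state would be central, since it reasoned that a moderately exothermic step would still need geometric distortion.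

Now we turn to the optimised saddle point and take the forming bonds one at a time. At the aryl nitrogen, the saddle point shows N7-C2 measuring 2.19 Å at the transition state. The forecast of 2.27 Å for N7-C2 was 0.08 Å too long, which counts as a hit. At the free end of the chain, the structure has N8-C9 measuring 2.19 Å. The forecast of 2.17 Å for N8-C9 was 0.02 Å too short, which counts as a hit. Side by side, N7-C2 at the transition state, 2.19 Å, and N8-C9, 2.19 Å, are about the same. For scale, the path ends with N7-C2 measuring 1.36 Å at the product end of the path and N8-C9 measuring 1.37 Å.

Energies come next, and we fix the convention for them. Unless something else is named, barriers are counted from the complex of the two partners and given in electronic energy, in the gas phase, at ωB97M-V/def2-TZVP//B3LYP-D3(BJ)/def2-SVP. Before the barrier itself, we ask what the partners pay for their new shapes and what they get back from each other. The electronic distortion energy of partner A at B3LYP-D3(BJ)/def2-SVP in the gas phase, 17.9 kcal/mol, is larger than that of partner B, 7.2 kcal/mol. Against that stands an electronic interaction energy of -12.9 kcal/mol between the two distorted partners at the transition state at B3LYP-D3(BJ)/def2-SVP in the gas phase. Among the frontier orbitals of the separate partners, the gap from the HOMO of partner A to the LUMO of partner B at B3LYP-D3(BJ)/def2-SVP, 6.4 eV, is smaller than the gap from the HOMO of partner B to the LUMO of partner A at B3LYP-D3(BJ)/def2-SVP, 6.7 eV.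

How high is the climb? The barrier in electronic energy above the complex of the two partners in the gas phase, always with the saddle point and the minima on both sides as optimised at B3LYP-D3(BJ)/def2-SVP, comes to 17.3 kcal/mol at B3LYP-D3(BJ)/def2-SVP, 16.0 kcal/mol at B3LYP-D3(BJ)/6-31G(d), 20.5 kcal/mol at M06-2X/6-31G(d), 23.4 kcal/mol at ωB97X-D/def2-TZVP and 21.5 kcal/mol at ωB97M-V/def2-TZVP. The blind forecast of 22.0 kcal/mol for the barrier in electronic energy above the complex of the two partners at ωB97M-V/def2-TZVP//B3LYP-D3(BJ)/def2-SVP in the gas phase was 0.5 kcal/mol too high, which counts as a hit. Seen from end to end, the step comes with a -71.0 kcal/mol reaction energy at ωB97M-V/def2-TZVP//B3LYP-D3(BJ)/def2-SVP in the gas phase, in electronic energy, between the minima at the two ends of the path.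

What remains on the board is the look of the transition state, and for that we need a scale for the bonds. By bond order is meant the Wiberg bond order in the IAO basis, by charge the IAO charge, at B3LYP-D3(BJ)/def2-SVP. The saddle point carries a bond order of 0.28 for N7-C2 at the transition state and a bond order of 0.29 for N8-C9. In the azide chain and the alkyne unit, that structure has a bond order of 2.13 for N4-N8 and a bond order of 2.54 for C2-C9. At the transition state, N7-C2 and N8-C9 are about equally far along, and the two forming bonds have made 22% of their change in bond order on average at the transition state. Along the path the bonds change in one stage. The blind forecast that the transition state would be central does not hold: the transition state is early.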